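`N[C:4](=O)[C:5](=O)[NH:2]O`

C4-H2 has to form, and N2-H2 and C5-C4 have to break, in the step drawn as `N[C:4](=O)[C:5](=O)[NH:2]O>>N[CH:4]=O.O=[C:5]=[N:2]O`. By its class are meant the steps of two public data sets, computed anew, that share its pattern of bonds formed, broken and changed in order between the same elements. The starting material, `N[C:4](=O)[C:5](=O)[NH:2]O`, is a short open chain with two carbonyl carbons joined directly to each other and a nitrogen at each end. C4 carries its carbonyl oxygen and a plain amino group. C5 carries its carbonyl oxygen and N2. N2 bears a hydroxyl group and H2 as well as C5. So the molecule is an amide on each side of the C5-C4 bond, one of the two with a hydroxyl group on its nitrogen. The amino group on C4 and the hydroxyl group on N2 are bystanders as drawn: neither has a bond on the list of changes. Neither side of the reaction carries a formal charge, and nothing on either side is a ring as drawn. Two bonds break. N2-H2 breaks, which takes H2 off the nitrogen, and C5-C4 breaks, which cuts the chain into two pieces. One bond forms: C4-H2, which puts that same hydrogen on the carbon that has parted from C5. N2-C5 rises to a double bond. At the saddle point the reacting atoms C4, C5, N2 and H2 form a ring of four atoms. Two molecules leave: formamide, `N[CH:4]=O`, in which C4 now bears the former H2, and an isocyanate, `O=[C:5]=[N:2]O`, in which C5 is doubly bonded to its oxygen and to N2, with the hydroxyl group still on N2.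

On geometries from B3LYP-D3(BJ)/def2-SVP throughout: electronic energies in the gas phase, with barriers from the minimum at the reactant end of the path. -1.3 kcal/mol: by so much this step's barrier moves from M06-2X/def2-TZVP, 91.3 kcal/mol, to ωB97M-V/def2-TZVP, 90.0 kcal/mol. Among the 175 steps of its class computed alike the median move is -0.5 kcal/mol; between -2.0 kcal/mol and +0.7 kcal/mol lie eight of ten: this step lies inside that span. The class's median move, -0.5 kcal/mol, is small: what counts on a next step of this class computed alike is the allowance: the barrier at M06-2X/def2-TZVP with the median added came within 1.5 kcal/mol of the barrier at ωB97M-V/def2-TZVP in eight of ten or more of these steps. On this step itself 91.3 kcal/mol with the median added gives 90.8 kcal/mol, 0.8 kcal/mol from the 90.0 kcal/mol at ωB97M-V/def2-TZVP: within that allowance; taken as it is, the barrier at M06-2X/def2-TZVP misses that at ωB97M-V/def2-TZVP by 1.3 kcal/mol; this step is itself among the 175 steps counted.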